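What goes into each of the two reactions drawn below, which bonds change in each, and what does the calculation find for the two side by side?

The first reaction is `C[C:1]1=[N:6][C:4](=O)[N:8](C)C1>>C[C:1]1([N:6]=[C:4]=O)C[N:8]1C` and the second reaction is `N[CH:11]=[O:7].C[CH:9]1[CH:12]=[CH:3]1>>C/[CH:9]=[CH:3]\[CH:12]1[O:7][CH:11]1N`.

One molecule goes into the first reaction, `C[C:1]1=[N:6][C:4](=O)[N:8](C)C1`. It is a ring of five atoms. Going round the ring, C1 bears a methyl group and is doubly bonded to N6; N6 is singly bonded to the carbonyl carbon C4; C4 is doubly bonded to an oxygen outside the ring and singly bonded to N8; N8 bears a methyl group of its own; and an unlabelled methylene group links N8 back to C1. C4 stands between two nitrogen atoms: N6, which is part of the double bond to C1, and N8, which carries three carbon neighbours. Four bonds change. N8-C1 forms and N8-C4 breaks; C1-N6 drops to a single bond and C4-N6 rises to a double bond. At the saddle point the reacting atoms C1, N6, C4 and N8 form a ring of four atoms. The methylene group keeps both of its ring bonds throughout. What comes out is `C[C:1]1([N:6]=[C:4]=O)C[N:8]1C`. Its ring has three atoms. N8, the methylene carbon and C1 make up that ring, an aziridine, with the methyl group still on N8. C1 now has four single bonds: to its methyl group, to the methylene carbon, to N8 and to N6. N6, C4 and the oxygen have left the ring and hang from C1 in a row of two double bonds, an isocyanate group. New at the end are the three-membered ring and the isocyanate group; gone are the five-membered ring and the ring carbonyl.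

All barriers here stand at ωB97M-V/def2-TZVP on geometries from B3LYP-D3(BJ)/def2-SVP in the gas phase; the first reaction's barriers are counted from the minimum at the reactant end of the path, the second's from the separated molecules. A frequency calculation at B3LYP-D3(BJ)/def2-SVP gives the zero-point and thermal terms; the temperature is 298.15 K. For the first reaction, in kcal/mol: 65.8 in electronic energy, 63.9 with zero-point energy, 63.8 as an enthalpy, 64.1 as a free energy (harmonic, 1 atm), 64.1 as a free energy (low modes after Grimme, 1 M).

Two molecules go into the second reaction. The one is formamide, `N[CH:11]=[O:7]`: C11 bears a hydrogen and an amino group and is doubly bonded to O7. The other is a cyclopropene, `C[CH:9]1[CH:12]=[CH:3]1`. Its ring has three carbon atoms. C12 and C3 share the double bond, and C9, the saturated ring carbon, bears a methyl group and is singly bonded to each of them. C11-C12 forms and C12-O7 forms, both at the same carbon of the alkene. C12-C9 breaks, which opens the carbon ring. C11-O7 drops to a single bond, C12-C3 drops to a single bond, and C3-C9 rises to a double bond. The double bond of the cyclopropene moves over by one place, from the side of C12 to the side of C9. What comes out is one molecule, `C/[CH:9]=[CH:3]\[CH:12]1[O:7][CH:11]1N`. It holds a ring of three atoms again, but a different one. C12, O7 and C11 make up an epoxide; C11 keeps its hydrogen and its amino group, and C12 carries an open chain in which C3 is doubly bonded to C9 and C9 keeps its methyl group. New at the end are the epoxide ring and the open propenyl chain; gone are the carbonyl double bond and the carbon ring.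

For the second reaction, in kcal/mol: 65.8 in electronic energy, 67.3 with zero-point energy, 66.2 as an enthalpy, 79.7 as a free energy (harmonic, 1 atm), 77.9 as a free energy (low modes after Grimme, 1 M). At 298.15 K a move of the standard state from 1 atm to 1 M takes 1.9 kcal/mol (RT ln 24.46) off a free-energy barrier where two molecules become one saddle point, as in the second reaction; where one species goes in, as in the first reaction, it changes nothing. The low modes' treatment after Grimme moves the first reaction's barrier by about -0.1 and the second's by about 0.0 kcal/mol in the last step, apart from the standard state.

Read off the drawings, the two reactions are alike in several points. Each ends with a three-membered ring that holds one heteroatom, nitrogen in the first reaction and oxygen in the second reaction. Each starts with a carbonyl group next to nitrogen. Each opens a ring that was there at the start and shifts a double bond to a neighbouring position. They also part in several points. In the first reaction the carbonyl oxygen keeps its double bond to C4 and ends in the isocyanate group. In the second reaction O7 gives up its double bond and becomes a ring member. The first reaction changes bonds among carbon and nitrogen atoms, and N8 changes partners. The second reaction changes carbon-carbon and carbon-oxygen bonds, C12 is an end of both new bonds and of the bond that breaks, and the amino nitrogen keeps its place on C11. The first reaction forms one bond and breaks one; the second reaction forms two and breaks one. The ring that opens has five atoms in the first reaction and three in the second reaction.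

Counting what goes in, two molecules go into the second reaction, one into the first reaction; in neither is a hydrogen among the atoms whose bonds form or break. In the calculation on the lone ring molecule, among the 2,894 reactions from one molecule, with no hydrogen among the atoms whose bonds form or break, whose changing bonds close a ring of four, the step from enthalpy to free energy (harmonic, 1 atm) has a median of +0.8 and its first and last tenth at -0.8 and +1.9 kcal/mol: the first reaction's, +0.3 kcal/mol, lies between these two tenths. For the amide and the cyclopropene, +13.5 kcal/mol is the second reaction's step from enthalpy to free energy (harmonic, 1 atm); the 2,807 reactions from two molecules have a median of +12.4, with the first tenth at +10.6 and the last at +13.9 kcal/mol: it lies between the two tenths. With both drawings in view, going from enthalpy to free energy (harmonic, 1 atm) moves the second reaction's barrier by +13.5 and the first reaction's by +0.3 kcal/mol: the second reaction's step is the higher by 13.2 kcal/mol. One molecule is still one structure at its saddle point: The first reaction: translation 0.0, rotation 0.0, vibrations +0.3 kcal/mol: together the step of +0.3 kcal/mol from enthalpy to free energy (harmonic, 1 atm). Two molecules are one structure at theirs: The second reaction: translation +10.6, rotation +5.2, vibrations -2.3 kcal/mol: together the step of +13.5 kcal/mol from enthalpy to free energy (harmonic, 1 atm). Side by side, of the two steps from enthalpy to free energy, the motion of whole molecules (translation and rotation) gives +15.8 in the second reaction and 0.0 kcal/mol in the first reaction: in the second reaction the vibrations give back a part of what the lost motion costs. As in 100 of 100 pairs of this kind, the reaction from two molecules has the higher step from enthalpy to free energy. Two molecules that move and turn freely become one structure at the saddle point; motions of whole molecules become vibrations, entropy is lost, and at 298.15 K that loss raises the free-energy barrier. Between the rearranging ring and the joining pair, in electronic energy the two barriers lie within 1.0 kcal/mol of each other; in free energy (low modes after Grimme, 1 M) the second reaction's is the higher by 13.8 kcal/mol.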